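`Fc1ccccc1/[CH:2]=[S+:9]/[O-:6].FC(F)(F)[C:1]#[CH:4]`

Start with the ring of five reacting atoms at the transition state: C2, S9, O6, C1 and C4. What does that ring join? Here is the reaction as drawn: `Fc1ccccc1/[CH:2]=[S+:9]/[O-:6].FC(F)(F)[C:1]#[CH:4]>>Fc1ccccc1[C@@H:2]1[S:9][O:6][C:1](C(F)(F)F)=[CH:4]1`.

On the left you have a chain of three atoms: C2, S9 and O6. C2 is a carbon carrying one hydrogen and a benzene ring, and that benzene ring has a fluorine on the carbon next to the point of attachment. C2 is double-bonded to S9, which bears a formal positive charge, and O6, singly bonded to S9, bears a formal negative charge. The partner is an alkyne: C1 carries the trifluoromethyl group and C4 carries a hydrogen.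

Which atoms of the chain take the new bonds? The two ends, C2 and O6, with S9 between them. Which alkyne carbon goes to which end? You can read that off the product: C2 is bonded to C4, the carbon with the hydrogen, and O6 is bonded to C1, the carbon with the trifluoromethyl group. So two bonds form, C2-C4 and O6-C1. And the multiple bonds? C2-S9 drops to a single bond, and C4-C1 goes from a triple to a double bond. The product as drawn is a five-membered ring running C2, S9, O6, C1, C4. The formal charges are gone from S9 and O6, and C2 now bears four different groups: a hydrogen, the fluorophenyl ring, S9 and C4. Every atom of both partners ends up in this one product.

How high is the pass to that ring?

No structure was relaxed in a solvent: each number there rests on single points at the gas-phase geometries and is set against the gas phase; energies are electronic, at B3LYP-D3(BJ)/def2-SVP, the barrier counted from the complex of the two partners; 0.5 kcal/mol or less counts as about the same. The calculation finds a barrier of 13.9 kcal/mol in the gas phase for this ring closure. Acetonitrile raises the barrier by 1.0 kcal/mol in the conductor-like model and raises it by 0.3 kcal/mol in SMD: the second counts as about the same as in the gas phase. Toluene raises the barrier by 0.5 kcal/mol in the conductor-like model and leaves it unchanged to the tenth of a kcal/mol in SMD: both count as about the same as in the gas phase. In the conductor-like model the barrier comes out about the same in acetonitrile and in toluene: 0.5 kcal/mol apart. Charges are IAO charges.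

The labelled atoms are C2, S9 and O6 of the chain and C1 and C4 of the alkyne, and at them C2-C4 and O6-C1 form, C2-S9 drops to a single bond and C4-C1 goes from a triple to a double bond. At the transition state the labelled atoms bear 0.39 e less charge, signs aside, than at the reactant end of the path. In every 100 steps computed alike whose labelled atoms bear over 0.10 e less charge, signs aside, at the transition state, acetonitrile in the conductor-like model lowers the barrier in 30, raises it in 35 and leaves it about the same in 35: this step belongs to the 35 with the higher barrier; in SMD acetonitrile leaves this step's barrier about the same.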